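I start with what is drawn. The reactant is `NCC(=O)CC(=O)O`, with labels `O=[C:7](C[C:3](O)=[O:9])[CH2:4][NH2:1]`. C7 is a ketone carbon. On one side it carries the methylene C4, and C4 carries the amine N1 with its hydrogen H1. On the other side an unlabelled methylene links C7 to C3. C3 is the carbon of the carboxylic acid group, with the carbonyl oxygen O9 and a hydroxyl group on it.

The products are `O=[C:7]1C[C:3]1(O)[OH:9]` and `[CH2:4]=[NH:1]`. I read the changes off the drawings. C3-C7 forms, and with the methylene between them a ring of three carbons closes. O9-H1 forms, so C3 ends up with two hydroxyl groups. C4-C7 breaks, and the aminomethyl arm leaves the ketone carbon. N1-H1 breaks. C4-N1 rises to a double bond. C3-O9 drops to a single bond. The reacting atoms N1, H1, O9, C3, C7 and C4 form a ring of six atoms at the transition state.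

My questions are these. Do the carbon skeleton and the hydrogen change in one stage or in separate ones? Which moves ahead, the carbon-carbon bonds or the bonds to H1? Where on the path is the transition state? How high is it?

I need conventions before any number. For the energies, what follows is electronic energy at B3LYP-D3(BJ)/def2-SVP in the gas phase wherever nothing else is named, with each barrier counted from the minimum at the reactant end of the path. For the bonds, bond orders are Wiberg bond orders in the IAO basis.

I take the number of stages as my opening item. Along the path the bonds change in one stage.

Now I walk along the path. I pick a point on the way up and look at two things there: the distances around C7, and where H1 stands between N1 and O9. 74% into the stretch of the path in which the bonds change, the electronic energy at B3LYP-D3(BJ)/def2-SVP in the gas phase stands at 91.9 kcal/mol above the minimum at the reactant end of the path; C3-C7 is 1.68 Å long (bond order 0.62), O9-H1 is 1.63 Å long (0.14), C4-C7 is 2.57 Å long (0.17), N1-H1 is 1.07 Å long (0.74).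

Where is the top? In the calculation, the transition state comes at 79% of the stretch of the path in which the bonds change. How far the bond changes have come is the next thing to ask. Judged by how far the bond changes have come, the transition state is central.

Now the height. The path's own top corresponds to a barrier of 92.3 kcal/mol in electronic energy above the minimum at the reactant end of the path at B3LYP-D3(BJ)/def2-SVP in the gas phase. The single-point energy on the same geometries gives a barrier of 97.8 kcal/mol in electronic energy above the minimum at the reactant end of the path at ωB97M-V/def2-TZVP//B3LYP-D3(BJ)/def2-SVP in the gas phase.

What is the sequence of skeleton and hydrogen? Along the path O9-H1 lags behind C3-C7. Along the path N1-H1 lags behind C4-C7.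

That leaves H1 to look at. I go past the top, close to the product end of the stretch, and check which atom H1 stands next to and what remains between C4 and C7. 98% into the stretch of the path in which the bonds change, the electronic energy at B3LYP-D3(BJ)/def2-SVP in the gas phase stands at 81.9 kcal/mol above the minimum at the reactant end of the path; C3-C7 is 1.53 Å long (bond order 0.89), O9-H1 is 1.03 Å long (0.64), C4-C7 is 2.74 Å long (0.02), N1-H1 is 1.53 Å long (0.23).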